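Which groups sit on the reacting atoms? Read them off the reaction as drawn: `COC(=O)[N-:2][N+:1](C)=[CH2:4].C1CC1[C:5]#[CH:3]>>COC(=O)[N:2]1[N:1](C)[CH2:4][C:5](C2CC2)=[CH:3]1`. The step drawn here, read from left to right, is a 1,3-dipolar cycloaddition of an azomethine imine to an alkyne. In the azomethine imine, you find a methoxycarbonyl group on N2, which carries the formal negative charge. Its neighbour N1 carries the formal positive charge and a methyl group, and it is double-bonded to C4, a methylene end. And in the alkyne, what stands on C5? A cyclopropyl group. The other alkyne carbon, C3, is terminal and bears one hydrogen. Which bonds change? Two bonds form: C4-C5 and N2-C3. The bond C4-N1 drops to a single bond, and the triple bond C5-C3 drops to a double bond. What is new in the product? A neutral five-membered ring, in which N2 now bears C3 beside its methoxycarbonyl group and C5 bears C4 beside its cyclopropyl group. Both barriers are electronic energies in the gas phase, counted from the separated molecules, on geometries from B3LYP-D3(BJ)/def2-SVP. At B3LYP/def2-SVP this step's barrier is 10.3 kcal/mol, at B3LYP-D3(BJ)/def2-SVP 3.3 kcal/mol: a move by -7.0 kcal/mol. The median move among 392 steps of its class computed alike is -8.6 kcal/mol; eight of ten are found in the span from -10.1 kcal/mol to -7.3 kcal/mol: this step lies over the upper end of that span. For a next step computed alike expect the barrier at B3LYP-D3(BJ)/def2-SVP within 1.5 kcal/mol of its barrier at B3LYP/def2-SVP plus the class's median: among the steps counted the allowance covered eight of ten or more. If nothing is added, this step's barrier at B3LYP/def2-SVP is 7.0 kcal/mol off the one at B3LYP-D3(BJ)/def2-SVP; the sum with the median is 1.7 kcal/mol, 1.6 kcal/mol the distance left: outside the allowance. This step is itself among the 392 steps counted.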